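Question: in the step `O[C@@H]([C@H]1C[C:9](C(=O)O1)=[CH2:1])c1ccccc1.[CH:8]1CCCCC1>>C1(=O)[C:9](C[C@@H](O1)[C@H](O)c1ccccc1)[CH2:1][CH:8]1CCCCC1`, which bonds change, what do they look like at the saddle point, and how high does the barrier lie?

Answer: C1 is a methylene carbon, bearing two hydrogens and double-bonded to C9. C9 sits in the ring of the substrate, bonded to the ring carbonyl carbon and to a ring methylene carbon. That ring has five members, one of them an oxygen. Elsewhere on the ring, the carbon next to the ring oxygen carries a side chain with a hydroxyl group and a phenyl ring. C8 is the radical carbon of the cyclohexyl radical, bearing one hydrogen and two ring carbons.

The change drawn is an addition of a carbon radical at the methylene end of an alkene that bears a carbonyl group. C1-C8 forms, and C1-C9 drops to a single bond. The product is drawn with its radical centre on C9.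

How long is each of these two bonds at the transition state? The reactant has C1-C9 of length 1.32 Å at the path's reactant end. The saddle point has a C1-C8 separation of 2.40 Å at the transition state, along with C1-C9 at 1.34 Å at the transition state. The product has C1-C8 of length 1.54 Å at the path's product end, along with C1-C9 at 1.48 Å at the product end.

How high is the barrier, and where does the step end? For this step, the zero is the two partners' complex, with gas-phase electronic energy. The neural network potential OrbMol v2 gave energies and coordinates. The computation gives a 3.4 kcal/mol barrier for the addition. This step has a reaction energy of -32.3 kcal/mol, between the path's two minima. Only one starting conformer and arrangement of the partners was followed. The potential approximates ωB97M-V with def2-TZVPD.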